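Student: How high does the barrier come out when the five-membered ring of `Cc1cnoc1N` closes a bond across itself, and how near did a forecast from the structures alone come?

Tutor: Let us begin with what the forecaster could see, and what not. It had the two drawn structures, the list of bonds that change, the level and the medium. It had no energy, no distance and no bond order from the calculation.

The structures themselves say a good deal. In the labelled reactant `C[c:6]1[cH:9][n:2]o[c:4]1N`, C4 bears the amino group and is bonded to the ring oxygen. N2 is bonded to that same oxygen, and C6 bears the methyl group. In the product `C[C:6]1=[CH:9][N:2]2O[C:4]21N`, C4-N2 forms. That new bond closes a ring of three atoms, namely C4, N2 and the oxygen. The atoms C4, C6, C9 and N2 are left as a ring of four atoms. No bond of the drawn reactant breaks in this step.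

From here the forecaster reasoned forward. It reasoned that the stabilization of the cyclic pi system would be given up entirely. The forecaster thought that two small rings would have to be made at once. It reasoned that the atoms of the new bond would have to turn pyramidal against a flat framework. In the forecaster's view the amino group would sit on a saturated carbon in the product, so that its donation into the ring would be lost. The forecaster judged that the methyl group would be a mere spectator. The forecaster concluded that the product should lie high above the reactant. On that reasoning it expected a very high barrier. It also expected a transition state that looks like the product. The new bond should by then be stretched beyond a normal single bond between carbon and nitrogen, yet it should be much closer than the starting separation.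

Now to the calculation, geometry before energy. At the saddle point the calculation gives a C4-N2 distance of 1.82 Å at the transition state, and at the end of the step it gives a C4-N2 distance of 1.47 Å at the product end of the path. A word on terms: by bond order is meant the Wiberg bond order in the IAO basis, by charge the IAO charge, at B3LYP-D3(BJ)/def2-SVP. For the new bond the calculation gives a bond order of 0.42 for C4-N2 at the transition state, and C4-N2 has covered 40% of the way to its product bond order. The neighbouring ring bonds show a bond order of 0.93 for C4-C6, a bond order of 1.72 for C6-C9 and a bond order of 1.14 for C9-N2. As for the course of the path, along the path the bonds change in one stage.

The charges at the two ends of the new bond come next. The calculation finds C4 with a charge of 0.30 e at the reactant end of the path and N2 with a charge of -0.16 e. At the saddle point it finds C4 with a charge of 0.46 e at the transition state and N2 with a charge of -0.31 e.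

Your question needs energies, and they need a convention: energies are given in electronic energy at ωB97M-V/def2-TZVP//B3LYP-D3(BJ)/def2-SVP in the gas phase, unless something else is named, and a barrier is counted from the minimum at the reactant end of the path. For the climb the calculation gives a barrier of 77.8 kcal/mol in electronic energy above the minimum at the reactant end of the path at ωB97M-V/def2-TZVP//B3LYP-D3(BJ)/def2-SVP in the gas phase. For the whole step it gives a reaction energy of 65.2 kcal/mol in electronic energy between the minima at the two ends of the path at ωB97M-V/def2-TZVP//B3LYP-D3(BJ)/def2-SVP in the gas phase.

That leaves the verdicts, item by item. On the height: the blind forecast of 75.0 kcal/mol for the barrier in electronic energy above the minimum at the reactant end of the path at ωB97M-V/def2-TZVP//B3LYP-D3(BJ)/def2-SVP in the gas phase came out 2.8 kcal/mol too low. On the length of the new bond: the blind forecast of 1.80 Å for C4-N2 at the transition state came out 0.02 Å too short, which counts as a hit. On the place of the saddle point along the path: the blind forecast that the transition state would be late does not hold: the saddle point is central.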